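Let us put the bonds on the board, in the reaction `CCC(=O)[C:8]#[N+:4][S-:2].CC/[CH:3]=[N:7]/C>>CCC(=O)[C:8]1=[N:4][S:2][N:7](C)[C@@H:3]1CC`. C8-C3 forms and S2-N7 forms, and these are the two new bonds. C8-N4 is drawn triple on the left and double on the right, and C3-N7 drops to a single bond. The three-atom chain runs from C8 through N4 to S2, with the formal positive charge on N4 and the formal negative charge on S2. C8 carries the ketone carbonyl, C3 an ethyl group and N7 a methyl group. The product is a five-membered ring.

As drawn, from left to right, this step is a 1,3-dipolar cycloaddition of a nitrile sulfide to an imine.

This way round is one of two ways in which these two partners could add; calculation alone does not settle which way such partners take in an experiment.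

How high is the saddle point between these two ends? Which number do we call the barrier, and from which zero do we count it?

Let us fix our terms: here the level is ωB97M-V/def2-TZVP//B3LYP-D3(BJ)/def2-SVP in the gas phase, energies are told in electronic energy and a barrier is measured from the separated molecules, save where something else is named. Our reference value is a barrier that comes to 14.1 kcal/mol above the separated molecules, in electronic energy at ωB97M-V/def2-TZVP//B3LYP-D3(BJ)/def2-SVP in the gas phase.

Now we walk through the kinds of energy. With zero-point energy, the board shows a barrier that comes to 15.2 kcal/mol above the separated molecules, in electronic energy with zero-point energy at ωB97M-V/def2-TZVP//B3LYP-D3(BJ)/def2-SVP in the gas phase. The enthalpy entry is a barrier that comes to 14.7 kcal/mol above the separated molecules, in enthalpy at ωB97M-V/def2-TZVP//B3LYP-D3(BJ)/def2-SVP in the gas phase. Free energy comes next, and the harmonic treatment gives a barrier that comes to 27.9 kcal/mol above the separated molecules, in free energy (harmonic, 1 atm) at ωB97M-V/def2-TZVP//B3LYP-D3(BJ)/def2-SVP in the gas phase. The low modes after Grimme give a barrier that comes to 28.7 kcal/mol above the separated molecules, in free energy (low modes after Grimme, 1 atm) at ωB97M-V/def2-TZVP//B3LYP-D3(BJ)/def2-SVP in the gas phase.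

A standard state is the reference concentration of each dissolved species to which a free energy refers. Taking that molar reference, we write a barrier that comes to 26.0 kcal/mol above the separated molecules, in free energy (harmonic, 1 M) at ωB97M-V/def2-TZVP//B3LYP-D3(BJ)/def2-SVP in the gas phase. Beside it we write a barrier that comes to 26.8 kcal/mol above the separated molecules, in free energy (low modes after Grimme, 1 M) at ωB97M-V/def2-TZVP//B3LYP-D3(BJ)/def2-SVP in the gas phase.

So far every count has started from the separated molecules. The two partners also form a complex, and that gives us a second place to start. From there, the saddle point stands at a barrier that comes to 16.6 kcal/mol above the complex of the two partners, in electronic energy at ωB97M-V/def2-TZVP//B3LYP-D3(BJ)/def2-SVP in the gas phase. The free-energy count from the same complex is a barrier that comes to 19.7 kcal/mol above the complex of the two partners, in free energy (harmonic, 1 atm) at ωB97M-V/def2-TZVP//B3LYP-D3(BJ)/def2-SVP in the gas phase.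

How far apart do the two zeros lie? Counted from the complex of the two partners the barrier in electronic energy at B3LYP-D3(BJ)/def2-SVP in the gas phase is 4.7 kcal/mol higher than counted from the separated molecules. Keep basis-set superposition in mind: with a double-zeta basis, partners that sit close use each other's basis functions, so the complex and the saddle point both come out a few kcal/mol too low relative to the separated molecules.

Where does the step lead? We write down a reaction energy of -28.0 kcal/mol between the minima at the two ends of the path, in electronic energy at B3LYP-D3(BJ)/def2-SVP in the gas phase. We also write down a reaction energy of -40.6 kcal/mol between the minima at the two ends of the path, in electronic energy at ωB97M-V/def2-TZVP//B3LYP-D3(BJ)/def2-SVP in the gas phase.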